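Given `c1cn(cn1)-c1ccc(-c2nn[c:8](c(C)c2)[O-:3])cc1.c1c([CH2:6][Br:7])ccc(c1)F>>c1c(ccc(F)c1)[CH2:6][O:3][c:8]1nnc(cc1C)-c1ccc(-n2ccnc2)cc1.[Br-:7]`, the forecaster thought that O3 should attack the back of C6 and that bromide should leave from the opposite side. The drawing shows a displacement of halide from an alkyl halide by an aryloxide.

In the drawn substrate O3 bears the formal negative charge and is bonded to C8. The substrate's ring has six members, two of them adjacent nitrogens. One ring carbon next to C8 bears the methyl group. C6 is the methylene carbon of the fluorobenzyl bromide and is bonded to Br7, and the fluorine stands para to that carbon. In the product O3-C6 is a new bond and C6-Br7 is lost, with bromide as the second product.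

The forecaster reasoned that the charge of O3 should spread into the electron-poor ring and that the anion should be softer and less basic than a simple alkoxide. The forecaster assumed that the neighbouring methyl group and the para fluorine would change little. The forecaster argued that the benzylic carbon and the bromide leaving group should both lower the barrier, since the adjoining ring should stabilize the transition state. From these points the forecaster inferred a figure for the barrier. The forecaster expected a clearly exothermic step, and it reasoned that this should give a somewhat early transition state. The forecaster thought that the weak nucleophile should keep that transition state from being very early. The forecaster expected C6-Br7 to be stretched and O3-C6 to be long at the saddle point, and it guessed a length for each.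

The neural network potential OrbMol v2 provided the structures and energies. In what follows, the zero is the complex of the two partners, with gas-phase electronic energy, except where stated. This step carries a barrier of 15.6 kcal/mol. The blind forecast of 11.0 kcal/mol for the barrier was 4.6 kcal/mol too low. The path started from a single starting conformer.

The structure at the top of that barrier comes next. Here GFN2-xTB yielded both the charges and the Wiberg bond orders. The two bonds drawn as changing carry a bond order of 0.30 for O3-C6 at the saddle point and a bond order of 0.48 for C6-Br7. Beside them stands a bond order of 1.39 for C8-O3.

Now the lengths. For the bond that breaks, the computation shows a C6-Br7 distance of 1.98 Å at the reactant end of the path, against C6-Br7 measuring 2.48 Å at the saddle. The guess of 2.36 Å for C6-Br7 came out 0.12 Å too short. For the forming bond, the product has O3-C6 at 1.43 Å at the path's product end, and the saddle point has O3-C6 of length 2.05 Å in the transition structure. The forecast of 2.02 Å for O3-C6 lay 0.03 Å too short. The potential aims to copy ωB97M-V in def2-TZVPD.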